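`C1CC([NH2+:5][BH3-:1])C1.COC[N:9]=[CH2:3]`

Four bonds are at issue, H5-N9 and H1-C3 to be made, H5-N5 and B1-H1 to be broken, and here is the reaction that holds them: `C1CC([NH2+:5][BH3-:1])C1.COC[N:9]=[CH2:3]>>C1CC([NH:5][BH2:1])C1.COC[NH:9][CH3:3]`. The step drawn here, read from left to right, is a transfer of two hydrogens from an amine borane to an imine. Which molecules are these? The amine borane `[BH3-:1][NH2+:5]C1CCC1` is built on a four-membered carbon ring. One ring carbon carries N5, and N5 bears two hydrogens, H5 among them, and B1, with a formal positive charge. What sits at B1? Three hydrogens, H1 among them, and a formal negative charge. The imine `[CH2:3]=[N:9]COC` has its double bond between C3 and N9: C3 is a methylene end, and N9 carries a methoxymethyl group. Now watch the two hydrogens you have just met. H5 passes from N5 to N9, and H1 passes from B1 to C3. C3-N9 drops to a single bond. What do you get? Two neutral molecules: `[BH2:1][NH:5]C1CCC1`, where N5 now bears one hydrogen and B1 two, and `[CH3:3][NH:9]COC`, where C3 is a methyl carbon and N9 bears the former H5. Geometries from B3LYP-D3(BJ)/def2-SVP; on them electronic energies in the gas phase, barriers from the separated molecules. +1.4 kcal/mol: by so much this step's barrier moves from M06-2X/def2-TZVP, 9.8 kcal/mol, to ωB97M-V/def2-TZVP, 11.2 kcal/mol. Over 122 steps of the class, computed alike, that change has a median of +1.6 kcal/mol; its middle eight tenths run from +0.9 kcal/mol to +2.1 kcal/mol: this step lies inside that span. For a next step of this class computed alike, add the class's median to its barrier at M06-2X/def2-TZVP and allow 0.7 kcal/mol either way for the barrier at ωB97M-V/def2-TZVP: in the class itself that held for eight of ten or more of the steps. This step's own barriers, 9.8 kcal/mol at M06-2X/def2-TZVP and 11.2 kcal/mol at ωB97M-V/def2-TZVP, differ by 1.4 kcal/mol; after the median is added the sum, 11.4 kcal/mol, stands 0.2 kcal/mol away, within the allowance. This step is not among the 122 steps counted.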